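`C1=C[CH2:9][O:3][CH2:12][CH2:7]C1>>C(=C/[CH:9]=[O:3])/C[CH2:7][CH3:12]` is the first reaction and `C[C@:2](N)([OH:5])[N:8](N)[NH2:6]>>C[C:2](N)([NH2:6])[N:8](N)[OH:5]` is the second reaction. Between the cyclic ether that opens into a chain aldehyde and the small carbon-nitrogen molecule that trades a hydroxyl group for an amino group, which barrier stands higher in electronic energy, which in free energy, and how far does the gap between them move?

Start with the left side of the first reaction. It is a seven-membered ring of six carbons and one oxygen, a cyclic ether, with one carbon-carbon double bond in the ring. O3 is the ring oxygen, and its two neighbours are C9 and C12. C9 sits between O3 and the double bond. C12 sits on the other side of O3 and is joined to C7. One unlabelled methylene then links C7 back to the double bond. C9, C12 and C7 are all methylene carbons with two hydrogens each, and H9 on C9 and H7 on C7 are the two that move. The whole molecule is an ether, an alkene and four methylene groups, with no carbonyl, no hydroxyl group and no charge.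

Now the right side. The ring is gone, and what stands there is an open chain of six carbons. One end is an aldehyde, with C9 as its carbon and O3 as its oxygen. The carbon-carbon double bond sits right beside C9, where it sat in the ring. Beyond it come an unlabelled methylene, then C7, also a methylene, and then C12, now the methyl group at the other end of the chain.

The bookkeeping runs like this. C12-O3 breaks, and the ring opens there. O3-C9 rises to a double bond, and there is the aldehyde. C9-H9 breaks and C7-H9 forms, so H9 moves from C9 to C7. C7-H7 breaks and C12-H7 forms, so H7 moves from C7 to C12. C7 therefore gives up one hydrogen and takes one, and stays a methylene, while C9 ends with one hydrogen and C12 with three. C7 and C12 stay joined throughout. Three bonds break, two form, and one rises to a double bond, all in the same step. At the transition state the reacting atoms C9, H9, C7, H7, C12 and O3 make up a ring of six atoms. What is there at the end that was missing at the start: a carbonyl, a methyl group and a chain with two free ends.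

The second reaction has no ring in either molecule. Its left side is a small open molecule built on two joined atoms, C2 and N8. C2 carries a methyl group, an amino group, a hydroxyl group with O5 as its oxygen, and N8. Those are four different groups, and the drawing marks C2 as a stereocentre. N8 carries C2 and two amino groups, and N6 is the nitrogen of one of them. So the molecule has two carbons, four nitrogens and one oxygen, all joined by single bonds.

On the right side C2 keeps its methyl group, its amino group and N8, but the hydroxyl group has gone and the amino group with N6 stands in its place. C2 now bears two amino groups, and the stereocentre mark is gone. N8 keeps C2 and its one unlabelled amino group and has gained the hydroxyl group with O5.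

Four bonds change. C2-O5 breaks and N8-O5 forms. N8-N6 breaks and C2-N6 forms. The hydroxyl group and the amino group have traded places, and C2 and N8 stay joined. The hydrogens on O5 and N6 go along with their atoms, and no bond to hydrogen forms or breaks. At the transition state the reacting atoms C2, O5, N8 and N6 make up a ring of four atoms.

Now lay the two drawings next to each other. Each has seven heavy atoms and ten hydrogens on the left, and each product is an isomer of its starting molecule. Neither shows a charge. The first reaction opens a ring, builds a carbonyl and keeps a carbon-carbon double bond from start to end. The second reaction has single bonds alone on both sides, and both its molecules are open. The ether has one heteroatom, the other molecule five. Read side by side, in the first reaction a hydrogen is among the atoms whose bonds form or break, in the second reaction none is; both start from one molecule and end as one; the two are paired because their electronic barriers lie within 5.0 kcal/mol, their heavy atoms within three, they share no molecule and are not of one class.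

The level is ωB97M-V/def2-TZVP on geometries from B3LYP-D3(BJ)/def2-SVP in the gas phase throughout; each barrier is counted from the minimum at the reactant end of the path. A frequency calculation at B3LYP-D3(BJ)/def2-SVP gives the zero-point and thermal terms; the temperature is 298.15 K.

For the first reaction, in kcal/mol: 90.2 in electronic energy, 84.4 with zero-point energy, 84.3 as an enthalpy, 84.8 as a free energy (harmonic, 1 atm), 84.6 as a free energy (low modes after Grimme, 1 M). The second reaction's barrier in kcal/mol: electronic energy 87.1; with zero-point energy 83.1; enthalpy 83.6; free energy (harmonic, 1 atm) 82.9; free energy (low modes after Grimme, 1 M) 82.9.

The left side of each drawing has a single molecule. Moving the standard state from 1 atm to 1 M leaves both free-energy barriers as they are: in each reaction one species goes in and one saddle point comes out. Apart from the standard state, the last step moves the first reaction's barrier by -0.2 and the second's by 0.0 kcal/mol: the low modes' treatment after Grimme.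

In electronic energy the first reaction's barrier is the higher by 3.1 kcal/mol, in free energy (low modes after Grimme, 1 M) by 1.7 kcal/mol: the gap has shrunk by 1.4 kcal/mol. Zero-point energy changes the first reaction's barrier less the second's by -1.8, the step to enthalpy by -0.6, the step to free energy by +1.2 and the last step by -0.2 kcal/mol: -1.4 kcal/mol in all, from +3.1 kcal/mol in electronic energy to +1.7 kcal/mol in free energy (low modes after Grimme, 1 M); a plus raises the first reaction's barrier against the second's. No other step moves the gap as far as zero-point energy does; in 74 of every 100 pairs of this kind (a hydrogen at the changing bonds in one reaction alone; both from one molecule to one) drawn as this one is, computed alike, in which one step leads at all, the same step leads; zero-point energy and the step to free energy pull against each other. With zero-point energy the first reaction's barrier changes by -5.8 and the second reaction's by -4.0 kcal/mol: the lower step, by 1.8 kcal/mol, is the first reaction's.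

In the ring ether, C9-H9 breaks at the carbon next to O3, and that carbon carries the aldehyde group in the product. Counting hydrogens on both drawings, the first reaction has ten modes above 2,500 cm-1 in the reactant and eight at the saddle point; the second has ten and ten; in both the first count equals the number of bonds to hydrogen atoms; C9-H9 and C7-H7, the two bonds to hydrogen that break in the first reaction, stand beside two such modes that are missing at its saddle point; the second reaction has no bond to hydrogen that breaks and keeps every such mode. Back with the ring opening and the group swap, of the two zero-point steps the modes above 2,500 cm-1 give -8.0 in the first reaction and +0.5 kcal/mol in the second, 8.5 kcal/mol apart, the lower in the first reaction; all other modes together give +2.2 in the first and -4.5 kcal/mol in the second. For our own pair, as in 79 of 100 pairs of this kind, the reaction with a hydrogen among the atoms whose bonds form or break has the lower zero-point step; this share is counted over all pairs of the kind, and asks only which zero-point step is the lower. The modes above 2,500 cm-1 are the stretches of the bonds to hydrogen; in the first reaction the two bonds to hydrogen that break have no such stretch at the saddle point, and these stretches' zero-point energy comes off the barrier; all other modes together take back 6.7 kcal/mol of the 8.5 kcal/mol that the modes above 2,500 cm-1 put between the two zero-point steps.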